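Read from `[NH:6]=[NH+:8][NH-:7].CO[CH:2]=[CH2:1]>>CO[C@H:2]1[NH:7][NH:8][NH:6][CH2:1]1`, the bonds to be made are N6-C1 and N7-C2, while N6-N8 and C1-C2 each drops to a single bond.

As drawn, from left to right, this step is a 1,3-dipolar cycloaddition of an azimine to an alkene.

The azimine is an open chain of three nitrogen atoms, each with one hydrogen: N6 at one end, N8 in the middle with the formal positive charge, and N7 at the other end with the formal negative charge. The alkene is a vinyl ether: C2 bears the methoxy group and one hydrogen, and C1 is the methylene end. As drawn, the doubly bonded end N6 pairs with the methylene end, and the negatively charged end N7 pairs with the methoxy-bearing C2. New in the product is a five-membered ring of three nitrogen and two carbon atoms, which carries no formal charge and has C2 as a stereocentre.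

Both barriers count from the separated molecules, at B3LYP-D3(BJ)/def2-SVP, with geometries and harmonic frequencies of that level, as ideal gases at 298.15 K and 1 atm each; in this class two molecules meet at the saddle point. To the electronic barrier are added the changes in zero-point energy and thermal enthalpy and the entropy term, which is minus the temperature times the change in entropy. In free energy the barrier of this step reads 26.8 kcal/mol, in electronic energy 13.8 kcal/mol: they differ by the correction, +13.0 kcal/mol. By itself the entropy term is +12.4 kcal/mol: two molecules that moved freely are one unit at the saddle point, and that motion is now vibration. 198 of this class's steps give a median correction of +15.4 kcal/mol; their middle four fifths span +14.1 kcal/mol to +16.4 kcal/mol; the step told here lies under that range. For a further step of the class: its electronic barrier plus 15.4 kcal/mol, margin 1.3 kcal/mol: enough in at least four of five counted steps. Here: 13.8 kcal/mol plus 15.4 kcal/mol makes 29.2 kcal/mol, against 26.8 kcal/mol computed: 2.4 kcal/mol apart, outside the margin.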